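`C/[CH:3]=[N+:9](/C)[O-:8].COC(=O)[C:4]#[N:1]`

Take the ring of five atoms in which the bonds change at the saddle point: C3, N9, O8, C4 and N1. Where do those atoms come from? Write the step out and you can see them: `C/[CH:3]=[N+:9](/C)[O-:8].COC(=O)[C:4]#[N:1]>>COC(=O)[C:4]1=[N:1][C@H:3](C)[N:9](C)[O:8]1`. The step drawn here, read from left to right, is a 1,3-dipolar cycloaddition of a nitrone to a nitrile.

On the left you have two molecules. The nitrone supplies three of the ring atoms as a chain, C3, N9 and O8. N9 carries the formal positive charge and O8 the formal negative one. C3 is joined to N9 by a double bond, and N9 is joined to O8 by a single bond. What sits on these atoms? C3 bears one hydrogen and one methyl group, N9 bears a methyl group of its own, and O8 bears no further group. The nitrile supplies the other two ring atoms, C4 and N1, joined by a triple bond. And what does it bear there? N1 has no substituent at all, while C4 carries the ester group, a methyl ester, attached through its carbonyl carbon.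

Which bonds must form? Look at the right-hand side. C3-N1 forms, a new bond from the carbon end of the nitrone to the nitrogen end of the nitrile. O8-C4 forms, a new bond from the oxygen end of the nitrone to the carbon end of the nitrile. Those are the two new bonds, and they close the ring. What happens to the old ones? C3-N9 drops to a single bond. N1-C4 is drawn triple on the left and double on the right. N9-O8 is drawn single on both sides. The formal charges on N9 and O8 are gone from the drawing of the product.

What do you find on each atom at the end? C4 holds the ester group, a double bond to N1 and a single bond to O8. C3 has four single bonds, to its hydrogen, its methyl group, N1 and N9, and it is drawn as a stereocentre. N9 still bears its methyl group.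

A bond's progress is the share made of its change in Wiberg bond order from end to end of the path; the energies, electronic, in the gas phase, at B3LYP-D3(BJ)/def2-SVP, count from the complex of the two partners. 18.8 kcal/mol up to the saddle point, -14.9 kcal/mol from end to end of the path. At the saddle point C3-N1 measures 2.03 Å (bond order 0.40) and O8-C4 measures 1.87 Å (bond order 0.44). There the two forming bonds have come 40% of their way on the mean; in its class, 57 steps computed alike, the median is 40% and eight of ten lie between 36% and 42%: this step lies inside that span. Up to a reaction energy of -16.6 kcal/mol, their median, these steps make up the more downhill half, with saddle points at a median of 39%; the other half at 41%: in this class the bonds have come less far at the saddle points of the more downhill steps; this step is of the less downhill half. Beside two other classes computed alike, from the most downhill on, each with its median reaction energy and the median of how far the bonds have come at its saddle points: a 1,3-dipolar cycloaddition of a diazo compound to an alkyne, 249 steps: -44.3 kcal/mol, 26%; this step's class, 57 steps: -16.6 kcal/mol, 40%; a 1,3-dipolar cycloaddition of nitrous oxide to an alkene, 76 steps: +0.9 kcal/mol, 42%. Within 4 points of the median of this step's class: there lie eight of ten or more of its steps, and so much a next step of the class has to allow for; less far the more downhill that next step is. At the more reliable ωB97M-V/def2-TZVP the median reaction energy for the 1,3-dipolar cycloaddition of nitrous oxide to an alkene would be about -5 kcal/mol in place of +0.9 kcal/mol, so over half of the steps counted for it are downhill, not uphill.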